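`CN(C)C(=O)[CH:9]=[N+:2]=[N-:3].FC(F)C[C:8]#[CH:6]>>CN(C)C(=O)[C@@H:9]1[N:2]=[N:3][CH:6]=[C:8]1CC(F)F`

`c1ccc([CH:9]=[N+:2]=[N-:3])cc1.FC(F)C[C:8]#[CH:6]>>FC(F)C[C:8]1=[CH:6][N:3]=[N:2][C@H:9]1c1ccccc1`

Each of the two reactions drawn here, read from left to right, is a 1,3-dipolar cycloaddition of a diazo compound to an alkyne.

The single change between the two structures is the group on C9, the carbon of the diazo unit. In the dimethylcarbamoyl member this group is a dimethylcarbamoyl group, whose carbonyl carbon is bonded to C9, to an oxygen and to a nitrogen bearing two methyl groups. In the phenyl member it is a benzene ring, attached to C9 through one ring carbon. C9 is a reacting atom, so the changed group sits directly on an atom that gains a bond. Apart from this group, each diazo compound consists of C9, which carries one hydrogen, bonded to N2, and N2 bonded to the terminal N3; N2 has a positive formal charge and N3 a negative one. The partner is the same terminal alkyne in both members: C6 carries a hydrogen and C8 carries a methylene group, which is joined to a carbon bearing two fluorines and one hydrogen. In both reactions C9-C8 forms and N3-C6 forms, with C9 joining the substituted alkyne carbon and N3 the terminal one. C9-N2 drops to a single bond. C8-C6, drawn as a triple bond in the alkyne, is a double bond in the product. Each product is a five-membered ring of C9, N2, N3, C6 and C8, with a nitrogen-nitrogen double bond opposite a carbon-carbon double bond; its C9 carries one hydrogen and the changed group.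

One set of geometries, from the gas phase, serves both media; electronic energy and the level B3LYP-D3(BJ)/def2-SVP apply to every barrier here; at 1.0 kcal/mol or less a gap counts as too close to call; both members' barriers are counted from the separated molecules.

For the dimethylcarbamoyl member the barrier in the gas phase is 14.0 kcal/mol, for the phenyl member it is 10.0 kcal/mol, a gap of 4.0 kcal/mol with the phenyl member as the lower.

The dimethylcarbamoyl member's barrier stands at 16.1 kcal/mol and the phenyl member's at 11.7 kcal/mol in a conductor-like polarizable continuum model of toluene; the phenyl member's is the lower by 4.4 kcal/mol.

Between the gas phase and the conductor-like model of toluene the two barriers move by +2.1 kcal/mol (the dimethylcarbamoyl member) and +1.7 kcal/mol (the phenyl member); the phenyl member's barrier less the dimethylcarbamoyl member's makes a gap of -4.0 kcal/mol before the change and of -4.4 kcal/mol after, a move of 0.4 kcal/mol.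

Taking the counted pairs of the class together, 406 pairs of 379 reactions, 0.9 kcal/mol is the median size of a barrier's move and 0.3 kcal/mol that of a gap's; eight of ten gaps move by 0.7 kcal/mol or less; among the 281 pairs with a called gap in the gas phase the order is the same in the conductor-like model of toluene for 261, the other way round for none and too close to call for 20; this pair is one of those counted.

When a further pair of the class is taken up, the gap in the conductor-like model of toluene is usually found within 0.7 kcal/mol of the gap in the gas phase; the barriers themselves move at least twice as far: 0.9 kcal/mol in the median against 0.3 kcal/mol; the 0.7 kcal/mol comes from the spread of the gaps' moves and says nothing of the error of the continuum model.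

Worked on this pair: a move of 0.4 kcal/mol, within the allowance of 0.7 kcal/mol; the pair's order holds: the phenyl member has the lower barrier in the gas phase and in the conductor-like model of toluene.

How often such an estimate holds was counted on some computed cases of the class; for further cases it may hold less often.

With the geometries unchanged, a better level, ωB97M-V/def2-TZVP, gives gas-phase barriers of 21.0 kcal/mol for the dimethylcarbamoyl member and 15.0 kcal/mol for the phenyl member.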